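`CC(C)[C@@:8]1(F)[CH:7]=[CH:4][C:2]1=O`

C8 carries a fluorine and an isopropyl group. Its ring neighbours are C2, which bears the carbonyl oxygen, and C7, which bears one hydrogen. C4 also bears one hydrogen and stands between C7 and C2. The reactant is a ring of four carbons. The step as drawn is `CC(C)[C@@:8]1(F)[CH:7]=[CH:4][C:2]1=O>>CC(C)/[C:8](F)=[CH:7]\[CH:4]=[C:2]=O`.

What must happen to the bonds? C2-C8 breaks, and no new bond forms between separate atoms. C2-C4 rises to a double bond, C7-C8 rises to a double bond, and C4-C7 drops to a single bond.

The step drawn here, read from left to right, is an electrocyclic ring opening of a cyclobutenone to a vinylketene.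

What might the structures say about the height of the barrier? The forecaster inferred from the product that the isopropyl group should turn inward and the fluorine outward. The forecaster judged that an outward fluorine should ease the opening. It reasoned that the inward isopropyl group should cost less than that gain. The forecaster expected the carbonyl at C2 to help as well. The forecaster concluded that these effects should keep the barrier down.

And the balance between the two ends? The forecaster reasoned that opening the ring should release energy, while it thought that a ketene should be a less stable carbonyl form than a cyclic ketone. The forecaster expected the open product to end a little above the reactant.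

How high is the barrier, then?

Barriers are counted from the reactant at its lowest located minimum; unless something else is named they are given in electronic energy, in the gas phase, at ωB97M-V/def2-TZVP//B3LYP-D3(BJ)/def2-SVP. The calculation finds a barrier of 28.7 kcal/mol in electronic energy above the reactant at its lowest located minimum at ωB97M-V/def2-TZVP//B3LYP-D3(BJ)/def2-SVP in the gas phase. The blind forecast of 25.0 kcal/mol for the barrier in electronic energy above the reactant at its lowest located minimum at ωB97M-V/def2-TZVP//B3LYP-D3(BJ)/def2-SVP in the gas phase was 3.7 kcal/mol too low.

What do other levels make of the same structures?

Keeping the structures of the saddle point and of the minima on both sides as B3LYP-D3(BJ)/def2-SVP gave them, the barrier in electronic energy above the reactant at its lowest located minimum in the gas phase is 25.0 kcal/mol at B3LYP-D3(BJ)/def2-SVP, 24.8 kcal/mol at B3LYP-D3(BJ)/6-31G(d), 23.9 kcal/mol at B3LYP-D3(BJ)/def2-TZVP, 28.4 kcal/mol at M06-2X/6-311+G(d,p) and 28.7 kcal/mol at ωB97M-V/def2-TZVP. Keeping the functional and changing the basis set, set against B3LYP-D3(BJ)/def2-SVP, B3LYP-D3(BJ)/6-31G(d)//B3LYP-D3(BJ)/def2-SVP moves the barrier, counted from the reactant at its lowest located minimum, by 0.3 kcal/mol, which counts as about the same, both in electronic energy in the gas phase. A second basis set offers another comparison: set against B3LYP-D3(BJ)/def2-SVP, B3LYP-D3(BJ)/def2-TZVP//B3LYP-D3(BJ)/def2-SVP lowers the barrier, counted from the reactant at its lowest located minimum, by 1.1 kcal/mol, both in electronic energy in the gas phase. Another functional and basis set come next: set against B3LYP-D3(BJ)/def2-SVP, M06-2X/6-311+G(d,p)//B3LYP-D3(BJ)/def2-SVP raises the barrier, counted from the reactant at its lowest located minimum, by 3.4 kcal/mol, both in electronic energy in the gas phase.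

Where does the step lead?

The geometry's own level yields a reaction energy in electronic energy between the minima at the two ends of the path at B3LYP-D3(BJ)/def2-SVP in the gas phase that comes to -5.2 kcal/mol. The path ends with a reaction energy in electronic energy between the minima at the two ends of the path at ωB97M-V/def2-TZVP//B3LYP-D3(BJ)/def2-SVP in the gas phase that comes to -1.7 kcal/mol. The calculation also reports a reaction energy in electronic energy between the separate, relaxed molecules of the two sides at ωB97M-V/def2-TZVP//B3LYP-D3(BJ)/def2-SVP in the gas phase that comes to -2.4 kcal/mol. The blind forecast of 2.0 kcal/mol for the reaction energy in electronic energy between the separate, relaxed molecules of the two sides at ωB97M-V/def2-TZVP//B3LYP-D3(BJ)/def2-SVP in the gas phase was 4.4 kcal/mol too high.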